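Question: for the cycloaddition of `CC(=O)[N-:8][N+:9](C)=[CH2:6]` with `CO/[CH:4]=[CH:2]/C` to give `CO[C@H:4]1[N:8](C(C)=O)[N:9](C)[CH2:6][C@@H:2]1C`, follow the changing bonds along the computed path and say where the transition state lies, how high it is, and in which order the new bonds are made.

Two bonds have to be made. C6-C2 forms between the methylene carbon of the charged partner and the methyl-bearing carbon of the enol ether. N8-C4 forms between the nitrogen that carries the acetyl group and the carbon that carries the methoxy group. No bond is broken outright. C6-N9 drops to a single bond, and C2-C4 drops to a single bond as well. In the reactant N9 bears the formal positive charge and N8 the formal negative one; in the product both are neutral. The atoms C6, N9 and N8 of one partner and C2 and C4 of the other end up as the members of a five-membered ring. The alkene is drawn trans, and the product carries the methyl and methoxy groups on neighbouring ring carbons with defined configuration. The calculation treats the endo arrangement of the two partners. Endo and exo go by the alkene's methyl group here, and not by its ether group.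

Three things are open. Where on the path does the energy reach its top? How long are the two new bonds there? Do they close in one go or one after the other?

Two conventions are needed to read the path. On the side of the bonds, by bond order is meant the Wiberg bond order in the IAO basis, by charge the IAO charge. On the side of the energies, energies are given in electronic energy at B3LYP-D3(BJ)/def2-SVP in the gas phase, unless something else is named, and a barrier is counted from the complex of the two partners.

The place to look at is the top of the profile, with an eye on the two contacts between the partners. In the calculation, 35% into the stretch of the path in which the bonds change, the electronic energy at B3LYP-D3(BJ)/def2-SVP in the gas phase stands at 11.2 kcal/mol above the complex of the two partners; C6-C2 is 2.21 Å long (bond order 0.36), N8-C4 is 2.38 Å long (0.21). This point is the saddle point itself: the transition state comes at 35% of the stretch of the path in which the bonds change. Regarding its position, judged by how far the bond changes have come, the transition state is early. The height of the climb is a barrier in electronic energy above the complex of the two partners at B3LYP-D3(BJ)/def2-SVP in the gas phase that comes to 11.2 kcal/mol. A single-point energy on the same geometries yields a barrier in electronic energy above the complex of the two partners at ωB97M-V/def2-TZVP//B3LYP-D3(BJ)/def2-SVP in the gas phase that comes to 15.0 kcal/mol.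

Next comes the question of sequence, which is asked of the whole path. As for its shape, the path runs in one stage. Within that path, along the path N8-C4 lags behind C6-C2. How far along does each of the two bonds pass its midpoint? For the carbon-carbon bond, C6-C2 reaches half of its change at 42% of the stretch of the path in which the bonds change. For the nitrogen-carbon bond, N8-C4 reaches half of its change at 61% of that stretch.

What remains is the product end, where the ring is to be inspected for the lengths of its two new bonds and for the energy set free. There, 98% into the stretch of the path in which the bonds change, the electronic energy at B3LYP-D3(BJ)/def2-SVP in the gas phase stands at 26.6 kcal/mol below the complex of the two partners; C6-C2 is 1.54 Å long (bond order 0.97), N8-C4 is 1.60 Å long (0.87).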